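`CO[C-:9]([CH:1]=[CH2:2])[N+:7]#[C:4]C>>CO[C:9]1=[CH:1][CH2:2][C:4](C)=[N:7]1`

`COc1ccccc1[C-:9]([CH:1]=[CH2:2])[N+:7]#[C:4]C>>COc1ccccc1[C:9]1=[CH:1][CH2:2][C:4](C)=[N:7]1`

One class holds both reactions shown: taken from left to right as drawn, either one is a 1,5-electrocyclisation of a C-vinyl nitrile ylide.

Same in the methoxy member and the 2-methoxyphenyl member: an open chain of five heavy atoms on the left-hand side, running C2, C1, C9, N7, C4, with a methyl group on C4. Formal charges there: minus on C9, plus on N7. C1 and C2 make up a vinyl end, a double bond with C2 as its methylene terminus, and C4-N7 is a triple bond. The right-hand side of each is a neutral five-membered ring. Its atoms in order: C9, C1, C2, C4, N7, and back to C9. New on the right: the C4-C2 bond, which closes the ring between the two ends of the chain. No pair of atoms loses its bond. C9-C1 rises to a double bond, C1-C2 drops to a single bond, and C4-N7 is a double bond on the right-hand side. Both formal charges are gone. The one group that changes sits on C9: methoxy in the methoxy member, bound through its oxygen, and 2-methoxyphenyl in the 2-methoxyphenyl member, bound through a ring carbon, with the methoxy group on the neighbouring ring carbon. On both sides of both reactions that group stands directly on an atom whose bonds change.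

For both members the reaction energy is taken between the reactant and the product, each at its lowest located minimum, right-hand side less left-hand side; a difference of 1.0 kcal/mol or less is too close to call; above that, the lower reaction energy is the more negative or less positive one; the structures of reactants and products were optimised once, at B3LYP-D3(BJ)/def2-SVP, and their harmonic frequencies come from that level too; only the kind of energy changes; level and medium stay B3LYP-D3(BJ)/def2-SVP and the gas phase; the conditions behind a free energy are an ideal gas at 1 atm for each molecule, and 298.15 K.

In electronic energy, -45.8 kcal/mol is computed as the reaction energy of the methoxy member, -44.6 kcal/mol as that of the 2-methoxyphenyl member; the methoxy member's reaction energy is the lower of the two, by 1.2 kcal/mol.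

In free energy the methoxy member shows a reaction energy of -41.8 kcal/mol, the 2-methoxyphenyl member one of -41.0 kcal/mol: a difference of 0.8 kcal/mol, too close to call.

The difference, the 2-methoxyphenyl member's reaction energy less the methoxy member's, is itself a reaction energy: that of a formal exchange, the 2-methoxyphenyl member's reaction run forwards and the methoxy member's run backwards.

The step from electronic energy to free energy changes the reaction energy of the methoxy member by +4.0 kcal/mol and that of the 2-methoxyphenyl member by +3.6 kcal/mol; the difference was +1.2 kcal/mol and becomes +0.8 kcal/mol: a change of 0.4 kcal/mol.

Within the class (112 counted pairs from 98 reactions), the median shift of a reaction energy is 3.9 kcal/mol in size, the median change of a difference 0.6 kcal/mol; eight in ten differences change by 1.1 kcal/mol or less; for the 81 pairs that can be ranked in electronic energy, the ranking in free energy is the same in 78, reversed in none and too close to call in 3; this pair is part of that count.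

In the case of one more pair from this class, the difference in electronic energy is kept as the estimate in free energy, with 1.1 kcal/mol either way covering eight cases out of ten; in 78 of the 81 ranked pairs the lower member stays the same; the 0.6 kcal/mol of a difference compares with 3.9 kcal/mol for a reaction energy on its own: at least double; whether the harmonic treatment is right in itself, these counts do not say.

In this pair the difference changes by 0.4 kcal/mol, within the rule's 1.1 kcal/mol; the methoxy member lies lower in electronic energy, while in free energy no lower member can be named.

How often such an estimate holds was counted on some computed cases of the class; for further cases it may hold less often.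

On the same geometries the more reliable ωB97M-V/def2-TZVP gives electronic reaction energies of -54.4 kcal/mol for the methoxy member and -53.3 kcal/mol for the 2-methoxyphenyl member.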